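In `C[CH:7](C)[C:9](C)(C)[N+:5](C)(C)[O-:8]>>C[C:7](C)=[C:9](C)C.C[N:5](C)[OH:8]`, two methyl groups sit on C7, beside H7, the one hydrogen on that carbon. The neighbouring carbon C9 carries two further methyl groups and N5. N5 bears two methyl groups of its own and O8, and it is drawn with a formal positive charge, O8 with a formal negative charge, so the reactant is an amine oxide, neutral overall. As drawn, from left to right, this step is a Cope elimination. The right side of the drawing holds two molecules. One is the alkene `C[C:7](C)=[C:9](C)C`, whose doubly bonded carbons are C7 and C9. The other is the hydroxylamine `C[N:5](C)[OH:8]`, with no formal charge on N5 or O8. H7 passes from C7 to O8: H7-O8 is the new bond on the product side and H7-C7 is gone. C9-N5 is gone as well, and its loss divides the reactant into the two molecules of the right side. C7-C9 rises to a double bond in the same step. By reaction energy is meant the difference between the separate, relaxed molecules of the two sides; both levels are run on one set of geometries, from B3LYP-D3(BJ)/def2-SVP; electronic energies in the gas phase are used throughout. For this step the calculation gives a reaction energy of -12.7 kcal/mol at B3LYP/def2-SVP and of -1.5 kcal/mol at B3LYP-D3(BJ)/def2-SVP: a shift of +11.2 kcal/mol. For this class (61 counted steps), the shift has a median of +8.2 kcal/mol, eight of ten from +6.5 kcal/mol to +10.3 kcal/mol; among those counted, this step lies over that span. As to a further step of the class, add 8.2 kcal/mol to its reaction energy at B3LYP/def2-SVP to estimate the one at B3LYP-D3(BJ)/def2-SVP, give or take 2.1 kcal/mol, as far as that span reaches from the median; what the margin covers is the shift's spread among the counted steps, not the error of either level. Applied to this step, the rule turns -12.7 kcal/mol into -4.5 kcal/mol (plus 8.2 kcal/mol); at B3LYP-D3(BJ)/def2-SVP the calculation gives -1.5 kcal/mol, 3.0 kcal/mol away, outside the margin.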